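`CC(C)C[C:1]#[CH:9].C[S:4][OH:8]`

An isobutyl group sits on C1 of the terminal alkyne `CC(C)C[C:1]#[CH:9]`, and C9, the alkyne's other carbon, bears one hydrogen; a methyl group sits on S4 of the sulfenic acid `C[S:4][OH:8]`, whose O8 bears H8. The product side is one molecule, the vinyl sulfoxide `CC(C)C/[CH:1]=[CH:9]/[S@@:4](C)=[O:8]`. As drawn, from left to right, this step is a syn addition of a sulfenic acid to an alkyne over five centres, giving the vinyl sulfoxide. On the product side two bonds are new: C9-S4, joining the terminal carbon to sulfur, and C1-H8, placing the acid's hydrogen on the carbon that bears the isobutyl group. O8-H8 is gone. C1-C9, a triple bond in the alkyne, is drawn as a double bond in the product. The sulfur-oxygen link, single as drawn in the acid, is drawn double in the sulfoxide, and S4 is drawn as a stereocentre with one configuration. Across C1-C9 the isobutyl group and S4 stand on opposite sides, which puts H8 and S4 on the same side. The two reaction energies told here are taken between the separate, relaxed molecules of the two sides, as the product side's energy less the reactant side's; the class is one in which two molecules become one; geometries, harmonic frequencies and energies are all computed at B3LYP-D3(BJ)/def2-SVP in the gas phase; 298.15 K, every species an ideal gas at 1 atm. The electronic reaction energy of this step, -25.0 kcal/mol, becomes -10.3 kcal/mol in free energy: the correction amounts to +14.7 kcal/mol. The entropy term alone comes to +12.6 kcal/mol: the product is one molecule where two moved and turned freely, and that motion is now vibration; beside the entropy term stands +2.1 kcal/mol of zero-point energy and thermal enthalpy. Taking every class together, over 22,021 computed steps in which two molecules become one, none larger than 28 non-hydrogen atoms, the correction has a median of +18.1 kcal/mol, and four in five lie between +16.1 kcal/mol and +19.7 kcal/mol; where no class is known, add 18.1 kcal/mol to the electronic reaction energy and keep a margin of 2.0 kcal/mol. That count is mostly of cycloadditions, though, and a whole class of any kind can lie outside its margin, often at about 15 kcal/mol. +15.2 kcal/mol is the median correction of 289 counted steps of this one class; four in five of them lie from +14.0 kcal/mol to +16.5 kcal/mol; this step lies inside that range. To estimate the reaction energy in free energy of a further step of this class, add 15.2 kcal/mol to its electronic reaction energy and allow 1.3 kcal/mol, as far as that range reaches from the median; the margins told here describe the correction's spread, not the reaction energy's accuracy. On this step the coarser rule gives -6.9 kcal/mol against -10.3 kcal/mol computed: 3.4 kcal/mol apart, outside the coarser rule's margin of 2.0 kcal/mol. By the class's rule the estimate is -25.0 kcal/mol plus 15.2 kcal/mol, or -9.8 kcal/mol: a gap of 0.5 kcal/mol to the computed -10.3 kcal/mol, inside that rule's margin of 1.3 kcal/mol; of the two the class's rule lands nearer.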